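Look with me at this reaction: `C[N-:7][N+:5]#[C:6]C(F)(F)F.CCO[C:1](C)=[CH2:8]>>CCO[C@@:1]1(C)[C:6](C(F)(F)F)=[N:5][N:7](C)[CH2:8]1`. The forecaster reasoned that the trifluoromethyl group on C6 would make its molecule poor in electrons and would lower that molecule's empty orbital. As drawn, from left to right, this step is a 1,3-dipolar cycloaddition of a nitrile imine to an alkene. Partner A is `C[N-:7][N+:5]#[C:6]C(F)(F)F`, which bears N5, C6 and N7, and partner B is `[CH2:8]=[C:1](C)OCC`, which bears C1 and C8.

What can you read off the drawing? C1 carries the ethoxy and methyl groups, and C8 is the methylene end. Two bonds form, C6-C1 and N7-C8. The product as drawn holds a five-membered ring.

What would a person with only these structures say next? The forecaster expected the ethoxy group to raise the filled orbital of partner B and to push its density toward C8. It reasoned that partner B would donate into partner A, and that this would keep the barrier down and make the transition state early. The forecaster judged that C6 would pair better with C8, and that the bond to C1 would cost some energy. The forecaster concluded that neither new bond would be favoured and that the two distances should lie close together. The forecaster expected N7-C8 to be the slightly shorter distance because it thought a nitrogen-carbon bond would be shorter by nature and N7 would pair with the electron-rich C8. Both distances should stay long, and the forecaster pictured a ring far from closed.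

Now to the calculation. What follows is electronic energy at ωB97M-V/def2-TZVP on geometries from B3LYP-D3(BJ)/def2-SVP in the gas phase, with each barrier counted from the separated molecules, wherever nothing else is named. Start with the frontier orbitals of the separated molecules: the gap from the HOMO of partner A to the LUMO of partner B at B3LYP-D3(BJ)/def2-SVP, 8.1 eV, is larger than the gap from the HOMO of partner B to the LUMO of partner A at B3LYP-D3(BJ)/def2-SVP, 4.7 eV.

What does it cost to bend the two partners into shape, and what comes back? The 15.1 kcal/mol of electronic energy to distort partner A, the 6.4 kcal/mol of electronic energy to distort partner B and the electronic interaction energy of -14.8 kcal/mol between them add up to the barrier of 6.7 kcal/mol in electronic energy above the separated molecules at B3LYP-D3(BJ)/def2-SVP in the gas phase. Next comes a 12.4 kcal/mol barrier at ωB97M-V/def2-TZVP//B3LYP-D3(BJ)/def2-SVP in the gas phase, in electronic energy, above the separated molecules. The blind forecast of 13.0 kcal/mol for the barrier in electronic energy above the separated molecules at ωB97M-V/def2-TZVP//B3LYP-D3(BJ)/def2-SVP in the gas phase turned out 0.6 kcal/mol too high, which counts as a hit. Over the whole step you have a reaction energy of -68.1 kcal/mol at ωB97M-V/def2-TZVP//B3LYP-D3(BJ)/def2-SVP in the gas phase, in electronic energy, between the separate, relaxed molecules of the two sides, and the path runs in one stage.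

And the geometry at the saddle point? Take the carbon-carbon contact, where the optimised structure has a C6-C1 distance of 2.33 Å at the transition state. The forecast of 2.32 Å for C6-C1 turned out 0.01 Å too short, which counts as a hit. The nitrogen-carbon contact shows an N7-C8 distance of 2.37 Å. The forecast of 2.25 Å for N7-C8 turned out 0.12 Å too short, which counts as a hit. For scale, the path ends with a C6-C1 distance of 1.53 Å at the product end of the path and an N7-C8 distance of 1.46 Å.

How far have the bonds come? The charges are IAO charges and the bond orders are of Wiberg's kind, in the IAO basis, at B3LYP-D3(BJ)/def2-SVP. The bond order of C6-C1 at the transition state, 0.24, and that of N7-C8, 0.25, are about the same. Among the bonds already present in the partners you find a bond order of 1.97 for C6-N5 at the transition state, a bond order of 1.55 for C1-C8 and a bond order of 1.50 for N7-N5. What about charge between the partners? Partner B has given up 0.07 e of charge at the transition state. Now express the new bonds as progress: C6-C1 stands at 26% of its change in bond order at the transition state, and N7-C8 stands at 25% of its change in bond order. The calculation's measure of evenness is a synchronicity of 0.98 at the transition state. The blind forecast that the transition state would be early holds: this is an early transition state.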